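The question is which way round `[N-]=[N+]=O` adds across the double bond of `C=C(C)OC(C)(C)C`, and how high the barrier of each orientation is.

Start from the labelled atoms in `[N-:9]=[N+:6]=[O:7]` and `CC(C)(C)O[C:2](C)=[CH2:8]`. In the alkene, C2 carries a methyl group and a tert-butoxy group bound through its oxygen, while C8 is a bare methylene end with two hydrogens. In the other partner N6 stands in the middle, with N9 at one end and O7 at the other; N6 bears the formal positive charge and N9 the formal negative charge.

Either end of that chain of three atoms can go to either alkene carbon, and this opens a fork. On the substituted carbon at oxygen path, `[N-:9]=[N+:6]=[O:7].CC(C)(C)O[C:2](C)=[CH2:8]>>CC(C)(C)O[C@:2]1(C)[O:7][N:6]=[N:9][CH2:8]1`, O7-C2 and N9-C8 form. On the substituted carbon at nitrogen path, `[N-:9]=[N+:6]=[O:7].CC(C)(C)O[C:2](C)=[CH2:8]>>CC(C)(C)O[C@:2]1(C)[N:9]=[N:6][O:7][CH2:8]1`, O7-C8 and N9-C2 form. The products are `CC(C)(C)O[C@@:2]1(C)[CH2:8][N:9]=[N:6][O:7]1` and `CC(C)(C)O[C@@:2]1(C)[CH2:8][O:7][N:6]=[N:9]1`, each with a five-membered ring made of C2, C8, N6, N9 and O7. In both drawings C2-C8 drops to a single bond, and O7-N6 drops to a single bond. C2 ends up with two oxygens in the one product, and with one oxygen and one nitrogen in the other.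

From the structures alone the forecaster reasoned that the empty orbital of nitrous oxide would have its largest lobe on N9. It reasoned that the tert-butoxy group would push electron density out to C8 and that the filled alkene orbital would have its largest lobe there. The forecaster argued that N9 should pair with C8 and that O7 should close onto C2. It thought that positive character would develop at C2 as C8 reached toward N9, and that the alkoxy and methyl groups would stabilize it. The forecaster expected that the substituted carbon at oxygen path would have the lower barrier. The forecaster judged that the electronic mismatch of the other orientation would open a gap between the barriers, and it guessed a value for that gap.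

The setting, unless another is named: electronic energy, ωB97M-V/def2-TZVP//B3LYP-D3(BJ)/def2-SVP, the gas phase, with a barrier measured from the separated molecules. On the choice between the two orientations, the blind forecast that the substituted carbon at oxygen path would have the lower barrier holds: the barrier in electronic energy above the separated molecules at ωB97M-V/def2-TZVP//B3LYP-D3(BJ)/def2-SVP in the gas phase on the substituted carbon at nitrogen path, 34.1 kcal/mol, is higher than that on the substituted carbon at oxygen path, 27.5 kcal/mol. The blind forecast of 5.0 kcal/mol for the gap by which the substituted carbon at oxygen path would lie below the other, both barriers taken in electronic energy above the separated molecules at ωB97M-V/def2-TZVP//B3LYP-D3(BJ)/def2-SVP in the gas phase, came out 1.6 kcal/mol too small, which counts as a hit.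

Now to the transition states themselves. The bond orders are of Wiberg's kind, in the IAO basis and the charges are IAO charges, at B3LYP-D3(BJ)/def2-SVP. At each transition state the reacting atoms form a ring of five atoms. Take O7-C2 and N9-C8: O7-C2 has covered 24% of the way to its product bond order at the transition state of the substituted carbon at oxygen path, while N9-C8 has covered 48% of the way to its product bond order. N9-C8 is further along than O7-C2 at the transition state of the substituted carbon at oxygen path. In terms of position along the path, the transition state of the substituted carbon at oxygen path is early. Turning to O7-C8 and N9-C2, O7-C8 has covered 41% of the way to its product bond order at the transition state of the substituted carbon at nitrogen path, and N9-C2 has covered 43% of the way to its product bond order. The transition state of the substituted carbon at nitrogen path is central.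

Set side by side, the barrier in electronic energy above the separated molecules at ωB97M-V/def2-TZVP//B3LYP-D3(BJ)/def2-SVP in the gas phase of the substituted carbon at nitrogen path lies 6.6 kcal/mol above that of the substituted carbon at oxygen path. The substituted carbon at oxygen path is favoured over the substituted carbon at nitrogen path, of the paths computed. Beside this pair stands another one: the barrier in electronic energy above the separated molecules at B3LYP-D3(BJ)/def2-SVP in the gas phase on the substituted carbon at nitrogen path, 28.1 kcal/mol, is higher than that on the substituted carbon at oxygen path, 20.7 kcal/mol. For the products, the reaction energy in electronic energy between the separate, relaxed molecules of the two sides at ωB97M-V/def2-TZVP//B3LYP-D3(BJ)/def2-SVP in the gas phase on the substituted carbon at oxygen path, -14.7 kcal/mol, is lower than that on the substituted carbon at nitrogen path, -9.1 kcal/mol.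

What sets the two transition states apart at the ends of the chain? At the nitrogen end, the charge on N9 at the transition state of the substituted carbon at oxygen path, -0.18 e, and that at the transition state of the substituted carbon at nitrogen path, -0.20 e, are about the same. At the oxygen end, the charge on O7 at the transition state of the substituted carbon at oxygen path, -0.36 e, is more negative than that at the transition state of the substituted carbon at nitrogen path, -0.29 e. Does the charge on O7 at the transition state go along with the barrier in this pair?

In this pair the lower barrier in electronic energy above the separated molecules at ωB97M-V/def2-TZVP//B3LYP-D3(BJ)/def2-SVP in the gas phase goes with the more negative charge on O7 at the transition state.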